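Two bonds have to be made in `CC(C)[C:3]([C:10](C)=[O:5])=[C:4]=[O:9].[CH:6]#[CH:8]>>CC(C)[c:3]1[c:10](C)[o:5][cH:6][cH:8][c:4]1=[O:9]`: O5-C6 and C4-C8. As drawn, from left to right, this step is a [4+2] cycloaddition of an alpha-oxoketene with an alkyne to a 4H-pyran-4-one. The left side holds two molecules. The alpha-oxoketene `C[C:10](=[O:5])[C:3](=[C:4]=[O:9])C(C)C` is an open chain built around C3, which is bonded to an isopropyl group, to the carbonyl carbon C10 and to the ketene carbon C4. C10 bears a methyl group and is double-bonded to O5, while C4 is double-bonded to both C3 and O9. The alkyne `[CH:6]#[CH:8]` is acetylene, with C6 and C8 joined by a triple bond and one hydrogen on each carbon. The right side holds one molecule, the product `C[c:10]1[o:5][cH:6][cH:8][c:4](=[O:9])[c:3]1C(C)C`, which contains a six-membered ring. The new bond O5-C6 joins the oxygen of the former carbonyl group to one alkyne carbon, and the new bond C4-C8 joins the ketene carbon to the other. As drawn, O5-C10 drops to a single bond, C3-C4 drops to a single bond, and C10-C3 rises to a double bond. C6-C8 goes from a triple to a double bond. In the product, O5 is the ring oxygen, flanked by C10 and C6, and C4 is a ring carbon flanked by C3 and C8, with O9 outside the ring. Both levels are run on one set of geometries, from B3LYP-D3(BJ)/def2-SVP; reaction energies are differences between the separate, relaxed molecules of the two sides; electronic energies in the gas phase are used throughout. This step's reaction energy reads -59.0 kcal/mol at B3LYP/def2-SVP and -64.3 kcal/mol at B3LYP-D3(BJ)/def2-SVP: the reaction energy shifts by -5.3 kcal/mol. In this class, with 277 steps counted, the same change of level shifts the reaction energy by -6.0 kcal/mol in the median, by -7.2 kcal/mol to -4.8 kcal/mol in eight of ten; this step is among those counted and lies inside that span. On a further step of the class, the estimate of the reaction energy at B3LYP-D3(BJ)/def2-SVP is the value at B3LYP/def2-SVP less 6.0 kcal/mol, usually to within 1.2 kcal/mol, as far as that span reaches from the median; that margin is on the change of level alone. On this step: -59.0 kcal/mol less 6.0 kcal/mol gives -65.0 kcal/mol, where B3LYP-D3(BJ)/def2-SVP gives -64.3 kcal/mol, 0.7 kcal/mol away, inside the margin.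

How often such an estimate holds was counted on some computed cases of the class; for further cases it may hold less often.

On the same geometries the more reliable ωB97M-V/def2-TZVP gives this step a reaction energy of -57.3 kcal/mol.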